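State which bonds change in the reaction below, at which atoms, and what can be said of its barrier.

The groups at the reacting atoms can be read off the drawing, `[BH3-:3][NH3+:4].c1ccc(/[CH:9]=[N:1]/c2ncco2)cc1>>[BH2:3][NH2:4].c1ccc([CH2:9][NH:1]c2ncco2)cc1`: in the imine, C9 bears a phenyl ring and one hydrogen, and N1 bears a five-membered ring holding one nitrogen and one oxygen, attached through the ring carbon that stands between those two ring atoms.

The step drawn here, read from left to right, is a transfer of two hydrogens from an amine borane to an imine.

The amine borane `[BH3-:3][NH3+:4]` has a single bond between B3 and N4, with three hydrogens on each atom. H3 is one of the three on B3, and H4 is one of the three on N4. B3 bears the formal negative charge and N4 the formal positive charge. In the imine `[CH:9](=[N:1]\c1ncco1)/c1ccccc1`, a double bond joins C9 to N1.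

H3 passes from B3 to C9: B3-H3 breaks and H3-C9 forms. H4 passes from N4 to N1: H4-N4 breaks and H4-N1 forms. The two hydrogens start on neighbouring atoms, B3 and N4, and end on neighbouring atoms, C9 and N1. C9-N1 drops to a single bond.

The product `BN` is drawn with two hydrogens on boron, two on nitrogen and no formal charge. In the product `c1ccc([CH2:9][NH:1]c2ncco2)cc1`, C9 bears two hydrogens and the phenyl ring, and N1 bears one hydrogen and the five-membered ring.

Nothing was optimised in a solvent model: the gas-phase geometries are kept, and the energy in such a model is computed on them as they are; barriers are told in electronic energy, at B3LYP-D3(BJ)/def2-SVP; the zero of every barrier is the separated molecules. This step's barrier stands at 3.3 kcal/mol in the gas phase and at 13.5 kcal/mol in a conductor-like polarizable continuum model of acetonitrile: a change of +10.2 kcal/mol. With 117 steps of this class counted, eight of ten shifts lie from +6.9 kcal/mol to +11.1 kcal/mol, around a median of +9.4 kcal/mol; this step, itself counted, lies within that span. Where a further step of this class comes in, add 9.4 kcal/mol to its barrier in the gas phase to estimate the one in the conductor-like model of acetonitrile, the margin being 2.5 kcal/mol, the span's greatest distance from the median; such a margin leaves the continuum model's own error aside. On the present step 3.3 kcal/mol plus 9.4 kcal/mol comes out at 12.7 kcal/mol; the calculation in the conductor-like model of acetonitrile gives 13.5 kcal/mol, so that 0.8 kcal/mol lies between the two, inside the margin; had nothing been added, 10.2 kcal/mol would lie between the two.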